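`C/[CH:2]=[CH:3]/[CH:7]=[CH:6]/C=O.C[CH:4]=[O:5]>>C[C@H:2]1[CH:3]=[CH:7][C@@H:6](C=O)[O:5][C@@H:4]1C`

`CO/[CH:6]=[CH:7]/[CH:3]=[CH:2]/C.C[CH:4]=[O:5]>>CO[C@@H:6]1[CH:7]=[CH:3][C@H:2](C)[C@@H:4](C)[O:5]1`

Taken from left to right as drawn, the one reaction is a hetero-Diels-Alder reaction of a diene with a heterodienophile and so is the other.

The formyl member and the methoxy member share one partner on the left-hand side: acetaldehyde, with its double bond C4-O5. Each also has a diene running over C2, C3, C7 and C6, with a methyl group on C2 and double bonds C2-C3 and C7-C6. The right-hand side of each reaction is one molecule, a six-membered ring of five carbons and one oxygen, made up of C2, C3, C7, C6, O5 and C4.

The right-hand side has two bonds that the left-hand side lacks: C2-C4 and C6-O5 form in both reactions. C4-O5 drops to a single bond, and so do C2-C3 and C7-C6. C3-C7 rises to a double bond.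

The one group that is changed stands on C6. In the formyl member it is a formyl group, attached through its carbon; in the methoxy member it is a methoxy group, attached through its oxygen. On the left-hand side C6 is an end of the diene. On the right-hand side C6 is a ring atom bonded to C7 and O5, so the group sits directly on an atom whose bonds change, and C2-C4 lies further off. In the methoxy member C6 then carries two oxygens.

Only the kind of energy changes; level and medium stay B3LYP-D3(BJ)/def2-SVP and the gas phase; a difference of 1.0 kcal/mol or less is too close to call; above that, the lower reaction energy is the more negative or less positive one; one definition serves both members: right-hand side less left-hand side, taken between the separate, relaxed molecules of the two sides; the four numbers rest on the structures optimised at B3LYP-D3(BJ)/def2-SVP, on which the harmonic frequencies are computed at the same level; a molecule's zero-point-corrected energy takes in, beside the electronic energy, the energy that its harmonic vibrations keep at absolute zero.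

The formyl member has a reaction energy of -17.0 kcal/mol in electronic energy, the methoxy member one of -26.4 kcal/mol: a difference of 9.4 kcal/mol, and the methoxy member lies lower.

For the reaction energy in the zero-point-corrected energy the calculation returns -12.0 kcal/mol for the formyl member and -21.0 kcal/mol for the methoxy member; the difference comes to 9.0 kcal/mol, and the lower value belongs to the methoxy member.

The methoxy member's reaction energy less the formyl member's equals the energy of an exchange on paper, in which the methoxy member's reaction runs forwards and the formyl member's backwards.

The shifts from electronic energy to the zero-point-corrected energy are +5.0 kcal/mol (the formyl member) and +5.4 kcal/mol (the methoxy member); the difference reads -9.4 kcal/mol in electronic energy and -9.0 kcal/mol in the zero-point-corrected energy and so changes by 0.4 kcal/mol.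

For this class the count runs over 479 pairs, which draw on 470 reactions: one reaction energy shifts by 5.2 kcal/mol and a pair's difference by 0.2 kcal/mol (median sizes); in eight pairs out of ten the difference changes by 0.4 kcal/mol at most; ranking is possible in electronic energy for 337 pairs: in the zero-point-corrected energy the ranking comes out the same in 329, opposite in none, too close to call in 8; this pair is part of that count.

Looking ahead to the next pair of this class, the difference in electronic energy serves as the estimate in the zero-point-corrected energy, to within 0.4 kcal/mol eight times out of ten; the lower member stays the lower in 329 of 337 pairs that can be ranked; one reaction energy alone shifts by 5.2 kcal/mol in the median, at least double the 0.2 kcal/mol of a difference; agreement between the two settings is counted; the accuracy of the harmonic treatment is a separate matter.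

Carried over unchanged, this pair's difference would be off by 0.4 kcal/mol, within the 0.4 kcal/mol allowed; the ranking is the same both times: the methoxy member lies lower in electronic energy and in the zero-point-corrected energy.

How often such an estimate holds was counted on some computed cases of the class; for further cases it may hold less often.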